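What sits at the reacting atoms? In the imine `FC(F)(F)[N:1]=[CH2:5]` the trifluoromethyl group stands on N1, and C5, the other end of the carbon-nitrogen double bond, carries two hydrogens. In the diazo compound `[CH2:6]=[N+:7]=[N-:2]` C6 is a methylene end, also with two hydrogens, and it is joined to N7, the central nitrogen, drawn with a formal positive charge. N2, at the end of the chain, is drawn with a formal negative charge and bears no group at all.

How are the two molecules drawn to join? The whole step reads `[CH2:6]=[N+:7]=[N-:2].FC(F)(F)[N:1]=[CH2:5]>>FC(F)(F)[N:1]1[N:2]=[N:7][CH2:6][CH2:5]1`. As drawn, from left to right, this step is a 1,3-dipolar cycloaddition of a diazo compound to an imine.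

Which bonds are new? Two bonds form. C6-C5 forms between the methylene end of the diazo compound and the carbon of the imine. N2-N1 forms between the terminal nitrogen of the diazo compound and the imine nitrogen that bears the trifluoromethyl group.

What happens to the bonds already there? C6-N7 drops to a single bond, and C5-N1 drops to a single bond. The link between N7 and N2 is drawn double on both sides of the arrow.

What is new in the product `FC(F)(F)[N:1]1[CH2:5][CH2:6][N:7]=[N:2]1`? It has a five-membered ring, with three nitrogens in a row and two methylene carbons side by side. N1 now bears three single bonds, one of them to the trifluoromethyl group. C5 and C6 each keep their two hydrogens, and N2 and N7 carry no formal charge.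

Counted from the separated molecules: electronic energies, gas phase, geometries from B3LYP-D3(BJ)/def2-SVP throughout. From B3LYP-D3(BJ)/def2-SVP to B3LYP-D3(BJ)/def2-TZVP this step's barrier goes from 6.0 kcal/mol to 7.9 kcal/mol: by +1.9 kcal/mol. The class's own record, 54 steps computed alike: a median move of +3.3 kcal/mol, eight of ten from +2.3 kcal/mol to +4.9 kcal/mol: this step lies under the lower end of that span. Add the class's median to a barrier at B3LYP-D3(BJ)/def2-SVP: in eight of ten or more of these steps the sum lay within 1.6 kcal/mol of the barrier at B3LYP-D3(BJ)/def2-TZVP; on a next step of the class allow for as much. For this step the sum is 9.3 kcal/mol and the barrier at B3LYP-D3(BJ)/def2-TZVP 7.9 kcal/mol: 1.4 kcal/mol apart, within the allowance; that allowance is the span's longer side: a step can lie beyond the nearer end of the span and within the allowance; with nothing added the two barriers lie 1.9 kcal/mol apart; this step is itself among the 54 steps counted.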